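`[CH2:3]=[CH:4][CH:5]=[CH2:6].c1cc(C[CH:2]=[O:9])co1`

In all four members the carbonyl carbon C2 bears one hydrogen, the oxygen O9 and a methylene group, and the part that varies hangs on that methylene group. The 3-furyl member stands for the whole reaction as drawn, `[CH2:3]=[CH:4][CH:5]=[CH2:6].c1cc(C[CH:2]=[O:9])co1>>c1cc(C[C@@H:2]2[CH2:3][CH:4]=[CH:5][CH2:6][O:9]2)co1`, with butadiene, `[CH2:3]=[CH:4][CH:5]=[CH2:6]`, as the four-carbon partner and the aldehyde `[O:9]=[CH:2]Cc1ccoc1` as the partner that offers C2 and O9. Butadiene is the same in every member: C3 and C6 are its terminal carbons, C4 and C5 its inner ones. The fluoro member replaces the aldehyde by `[O:9]=[CH:2]CF`, with a fluorine atom on the methylene group. The 2-furyl member has `[O:9]=[CH:2]Cc1ccco1` and the dimethylcarbamoyl member `CN(C)C(=O)C[CH:2]=[O:9]`. In the dimethylcarbamoyl member the methylene group is bonded to an amide carbonyl carbon, and the amide nitrogen carries two methyl groups. The two furyl members share a five-membered ring that contains one oxygen atom. They differ in the place of attachment: in the 2-furyl member the ring carbon bonded to the methylene group is also bonded to the ring oxygen, whereas in the 3-furyl member one further ring carbon stands between the two. By the atom bonded to the methylene group the members fall into two groups: a carbon atom in the two furyl members and the dimethylcarbamoyl member, a fluorine atom in the fluoro member. In every member that atom lies two bonds from C2, and none of the four varied groups is bonded to a reacting atom.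

The bonds that change are the same throughout. Two bonds form, C3-C2 and C6-O9. C2-O9 drops to a single bond, C3-C4 drops to a single bond, C5-C6 drops to a single bond, and C4-C5 rises to a double bond. In the product of the 3-furyl member, `[CH:5]1=[CH:4][CH2:3][C@@H:2](Cc2ccoc2)[O:9][CH2:6]1`, a six-membered ring holds O9, C2, C3, C4, C5 and C6, and the methylene group with its furan ring stays on C2. Each member is one reaction step, and at its transition state the reacting atoms form a ring of six atoms.

How high should each barrier be, judged from the structures alone? The forecaster reasoned that the varied group could act only through the sigma framework and through contact with the diene. The forecaster argued that a more electron-poor carbonyl should have a lower empty orbital and a cheaper transition state. Fluorine was expected to be the strongest withdrawer here and small, and the fluoro member should have the lowest barrier. The dimethylcarbamoyl group was expected to withdraw somewhat less at one remove, but the forecaster reasoned that its contact with the diene would help. The forecaster judged that the dimethylcarbamoyl member would come second. The forecaster thought that the two furyl rings would donate weakly into the methylene and make the aldehyde slightly less electrophilic, which is probably mistaken, since through the sigma framework a furyl ring is a weak withdrawer. The oxygen next to the point of attachment should pull harder in the 2-furyl ring, and the forecaster concluded that the 2-furyl member would lie below the 3-furyl member. The 3-furyl member would then have the highest barrier of the four.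

As for the energies of the calculation, here the level is ωB97M-V/def2-TZVP//B3LYP-D3(BJ)/def2-SVP in the gas phase, energies are told in electronic energy and a barrier is measured from the separated molecules, save where something else is named. Each member's transition state is the endo one; the exo paths are not compared here. For the four computed barriers, the blind forecast that the barriers would rise in the order the fluoro member, the dimethylcarbamoyl member, the 2-furyl member and the 3-furyl member does not hold: in rising order of the barrier in electronic energy above the separated molecules at ωB97M-V/def2-TZVP//B3LYP-D3(BJ)/def2-SVP in the gas phase: the fluoro member, 22.3 kcal/mol, and the 2-furyl member, 23.2 kcal/mol, about the same; the 3-furyl member, 24.7 kcal/mol, and the dimethylcarbamoyl member, 25.0 kcal/mol, about the same. The calculation finds a range of 2.7 kcal/mol between the lowest and the highest value of the barrier in electronic energy above the separated molecules at ωB97M-V/def2-TZVP//B3LYP-D3(BJ)/def2-SVP in the gas phase in the series.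

Next comes the energy of the whole step, from the separate molecules to the ring. In rising order of the reaction energy in electronic energy between the separate, relaxed molecules of the two sides at ωB97M-V/def2-TZVP//B3LYP-D3(BJ)/def2-SVP in the gas phase: the fluoro member, -29.8 kcal/mol, and the 2-furyl member, -29.4 kcal/mol, about the same; the 3-furyl member, -28.2 kcal/mol, and the dimethylcarbamoyl member, -28.2 kcal/mol, about the same. Does the reaction energy go along with the barrier here? Among the four members, in every pair that differs in both, the lower barrier in electronic energy above the separated molecules at ωB97M-V/def2-TZVP//B3LYP-D3(BJ)/def2-SVP in the gas phase goes with the lower reaction energy between the separate, relaxed molecules of the two sides. The next question concerns the two new bonds at each transition state. The charges are IAO charges and the bond orders are of Wiberg's kind, in the IAO basis, at B3LYP-D3(BJ)/def2-SVP. The transition state is central in all four members. The optimised structures carry 2.04 Å for C3-C2 and 2.03 Å for C6-O9 at the transition state of the 3-furyl member and 2.03 Å for C3-C2 and 2.06 Å for C6-O9 at the transition state of the fluoro member. The other two members have 2.03 Å for C3-C2 and 2.04 Å for C6-O9 at the transition state of the 2-furyl member and 2.02 Å for C3-C2 and 2.05 Å for C6-O9 at the transition state of the dimethylcarbamoyl member. The carbonyl carbon appears as C2 with a charge of 0.18 e at the transition state of the 3-furyl member and C2 with a charge of 0.15 e at the transition state of the fluoro member. Beside these stand C2 with a charge of 0.17 e at the transition state of the 2-furyl member and C2 with a charge of 0.17 e at the transition state of the dimethylcarbamoyl member.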